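Notes for later, this step: `FC(F)[CH2:5][OH:3].C1CC1[N:8]=[CH2:7]>>FC(F)[CH:5]=[O:3].C1CC1[NH:8][CH3:7]`. On seeing the structures, the forecaster thought that the cyclic array alone would have to carry the whole transfer, with no catalyst, metal or polar medium to help it. The step drawn here, read from left to right, is an uncatalysed transfer of two hydrogens from an alcohol to an imine. Partner A is `[OH:3][CH2:5]C(F)F`, which bears C5, O3, H3 and H5, and partner B is `[CH2:7]=[N:8]C1CC1`, which bears C7 and N8.

Reading the drawing first. C5 carries the difluoromethyl group and the hydroxyl oxygen O3. C7 is the imine carbon, double-bonded to N8, and N8 carries the cyclopropyl ring. H5-C7 and H3-N8 form; H5-C5 and O3-H3 break. C5-O3 rises to a double bond and C7-N8 drops to a single bond.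

The forecaster reasoned that H5 would leave C5 as a hydride and that H3 would go to N8 as a proton. It argued that the difluoromethyl group would make C5 a poorer hydride donor and raise the barrier. It thought the cyclopropyl group on N8 would not much change the electrophilicity of C7. The forecaster judged that the two ends of the path should lie close in energy, so that the transition state should sit near the middle. It expected H5 roughly midway between C5 and C7, with H5-C7 the slightly longer distance. The forecaster guessed a value for the barrier, a length for each of those two bonds and a central transition state.

Now the calculation. Unless something else is named, barriers are counted from the complex of the two partners and given in electronic energy, in the gas phase, at ωB97M-V/def2-TZVP//B3LYP-D3(BJ)/def2-SVP. Where does the energy go? Start with what each partner pays to reach its shape at the saddle point. The electronic distortion energy of partner B at B3LYP-D3(BJ)/def2-SVP in the gas phase, 11.0 kcal/mol, is smaller than that of partner A, 80.3 kcal/mol. Against that cost stands an electronic interaction energy of -72.4 kcal/mol between the two distorted partners at the transition state at B3LYP-D3(BJ)/def2-SVP in the gas phase. The 80.3 kcal/mol of electronic energy to distort partner A, the 11.0 kcal/mol of electronic energy to distort partner B and the electronic interaction energy of -72.4 kcal/mol between them add up to the barrier of 18.9 kcal/mol in electronic energy above the separated molecules at B3LYP-D3(BJ)/def2-SVP in the gas phase. Now the climb from the complex, the figure to remember for this step: the calculation puts it at a barrier of 40.4 kcal/mol at ωB97M-V/def2-TZVP//B3LYP-D3(BJ)/def2-SVP in the gas phase, in electronic energy, above the complex of the two partners. The blind forecast of 35.0 kcal/mol for the barrier in electronic energy above the complex of the two partners at ωB97M-V/def2-TZVP//B3LYP-D3(BJ)/def2-SVP in the gas phase turned out 5.4 kcal/mol too low.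

Next the geometry, going round the atoms one at a time. At the carbon that receives H5, the optimised structure has H5-C7 at 1.56 Å at the transition state. The forecast of 1.42 Å for H5-C7 turned out 0.14 Å too short. At the carbon that gives H5 up, the reactant end of the path has H5-C5 at 1.11 Å at the reactant end of the path, and the transition state has H5-C5 at 1.26 Å at the transition state. The forecast of 1.35 Å for H5-C5 turned out 0.09 Å too long, which counts as a hit. What about H3? Its two distances come out as O3-H3 at 1.52 Å and H3-N8 at 1.09 Å.

Lengths alone leave the electrons open, so on to bonding. By bond order is meant the Wiberg bond order in the IAO basis, by charge the IAO charge, at B3LYP-D3(BJ)/def2-SVP. Around H5 there is a bond order of 0.31 for H5-C7 at the transition state and a bond order of 0.60 for H5-C5. Around H3 the pair reads a bond order of 0.69 for H3-N8 and a bond order of 0.19 for O3-H3. The heavy-atom bonds stand at a bond order of 1.31 for C5-O3 and a bond order of 1.45 for C7-N8. A word on charge across the pair of molecules: partner A has taken up 0.11 e of charge at the transition state, and partner B has given up 0.11 e of charge at the transition state.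

How far has each bond come? H5-C7 has made 33% of its change in bond order at the transition state, and H5-C5 has made 35% of its change in bond order. For the other pair, H3-N8 has made 73% of its change in bond order, and O3-H3 has made 75% of its change in bond order. Over all four, the four forming and breaking bonds have made 54% of their change in bond order on average. The blind forecast that the transition state would be central holds: the saddle point is central.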